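Which bonds have to be made and which broken on the way through `C[Si](C)(C)C/[C:9]([CH-:3][N+:8]#[C:1]C)=[N:5]\C>>C[Si](C)(C)C[c:9]1[cH:3][n:8][c:1](C)[n:5]1C`? As drawn, from left to right, this step is a ring closure of a C-imidoyl nitrile ylide to an imidazole. One bond forms, C1-N5, and none breaks. What does the reactant look like? Its backbone runs from C1 through N8, C3 and C9 to N5. C1 carries a methyl group and is triple-bonded to N8, which bears a formal positive charge. C3 holds one hydrogen and a formal negative charge. C9 carries the trimethylsilylmethyl group and is double-bonded to N5, and N5 carries a methyl group of its own. What becomes of the multiple bonds? C9-N5 drops to a single bond and C3-C9 rises to a double bond. With the product drawn in alternating bonds, C1-N8 goes from triple to double. And the product? You have a five-membered ring of three carbons and two nitrogens, and it carries no formal charge. In it, N5 is bonded to C1, C9 and its methyl carbon, and N8 bears no substituent. The zero of every barrier is the reactant at its lowest located minimum; the barriers told here are electronic energies, all at B3LYP-D3(BJ)/def2-SVP; the geometries are those optimised in the gas phase, and a solvent model enters by single-point energies on them. The barrier of this step is 2.8 kcal/mol in the gas phase, 3.8 kcal/mol in a conductor-like polarizable continuum model of acetonitrile, and the shift is +1.0 kcal/mol. Across the 64 steps counted in this class, the median shift of the barrier is +0.9 kcal/mol; eight of ten lie between +0.4 kcal/mol and +1.3 kcal/mol; this step, itself counted, lies within that span. Should a further step of the class come up, the barrier in the conductor-like model of acetonitrile is estimated as the one in the gas phase plus 0.9 kcal/mol; that estimate has a margin of 0.5 kcal/mol, the farthest that the span runs from its median; the margin tells how well the one medium's barrier can stand in for the other's, nothing on the continuum model's accuracy; more than half of the median shift is margin here (0.5 kcal/mol of 0.9 kcal/mol): the direction carries to a further step, the size much less so. On the present step 2.8 kcal/mol plus 0.9 kcal/mol comes out at 3.7 kcal/mol, beside 3.8 kcal/mol computed in the conductor-like model of acetonitrile, and that leaves 0.1 kcal/mol, inside the margin; had nothing been added, 1.0 kcal/mol would lie between the two.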